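`C[CH2:6][CH2:9][C:3](=O)CN`

The ring of four reacting atoms at the saddle point, C3, C9, C6 and H6, belongs to this reaction: `C[CH2:6][CH2:9][C:3](=O)CN>>NC[CH:3]=O.C[CH:6]=[CH2:9]`. This step is classed by the bonds that change in it: a carbon-hydrogen bond forms, a carbon-carbon bond breaks, a carbon-hydrogen bond breaks and a carbon-carbon single bond becomes a double bond; the other members are steps that start from one molecule, taken from two public data sets and computed anew, that share this pattern. In the steps of one class the same bonds change and the same ones share an atom; the members have at most 10 non-hydrogen atoms.

The reactant `C[CH2:6][CH2:9][C:3](=O)CN` is an open-chain ketone with five carbons in its chain and a primary amino group at one end. C3 is the carbonyl carbon: it bears the oxygen, the aminomethyl group and C9. C9 is a methylene carbon between C3 and C6. C6 is also a methylene carbon; it bears C9, the terminal methyl group and two hydrogens, of which H6 is the one that reacts. In the drawn chain, H6 stands three bonds from C3, by way of C6 and C9. C9-C3 breaks, and the step starts from one molecule and ends with two, neither of which holds both C3 and C9. C6-H6 breaks too, and C3-H6 forms. One product is the aldehyde `NC[CH:3]=O`, aminoacetaldehyde, in which C3 now bears the former H6 where it bore C9. The other product is propene, `[CH2:9]=[CH:6]C`. Its new feature is C9-C6, which rises to a double bond; C6 now bears one hydrogen and the methyl group, and C9 is a methylene end.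

The two barriers told here count from the minimum at the reactant end of the path; in this class one molecule passes through the saddle point; all at B3LYP-D3(BJ)/def2-SVP, geometries and harmonic frequencies too, as an ideal gas at 298.15 K and 1 atm. The Gibbs free energy of activation is the electronic barrier plus the changes in zero-point energy and thermal enthalpy, plus the entropy term, which is minus the temperature times the change in entropy. This step's barrier: 74.9 kcal/mol in electronic energy, 72.6 kcal/mol in free energy; the correction is -2.3 kcal/mol. 270 steps counted for the class: a median correction of -3.1 kcal/mol, four in five between -6.1 kcal/mol and -2.0 kcal/mol; this step's correction lies inside that range. An estimate for a further step of the class: its electronic barrier with 3.1 kcal/mol taken off, give or take 3.0 kcal/mol; at least four counted steps in five bear that out. What the median correction gives here, 71.8 kcal/mol, misses the computed 72.6 kcal/mol by 0.8 kcal/mol: inside the margin.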